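`C=C[C:6]#[N+:5][O-:4].C[C:1](C1CC1)=[S:9]`

The one thing I change in this series is the group on C1 of the thioketone: cyclopropyl, oxazol-2-yl, ethyl or methoxymethyl. A methyl group stays on C1 in every member, and the partner is the same vinyl nitrile oxide each time, `C=CC#[N+][O-]`. The four thioketones, in that order, are `CC(=S)C1CC1`, `CC(=S)c1ncco1`, `CCC(C)=S` and `COCC(C)=S`.

The cyclopropyl case, with its reacting atoms numbered, runs `C=C[C:6]#[N+:5][O-:4].C[C:1](C1CC1)=[S:9]>>C=C[C:6]1=[N:5][O:4][C@@:1](C)(C2CC2)[S:9]1`. The same labels serve all four members. Two bonds form, C6-S9 and O4-C1: the sulfur goes to the nitrile oxide carbon, and the nitrile oxide oxygen goes to the carbon that carried the double bond to sulfur. At the transition state the reacting atoms form a ring of five atoms: C6, N5, O4, C1 and S9. No bond breaks as drawn. S9-C1 drops to a single bond, and C6-N5, drawn triple in the nitrile oxide, is drawn double in the product. The vinyl group on C6 is drawn unchanged on both sides.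

Every member closes this same ring, and what differs sits directly on C1, the atom that takes up O4. In the product C1 carries four single bonds: to the methyl group, the varied group, O4 and S9.

As drawn, the groups sort into two pairs. Cyclopropyl and oxazol-2-yl are rings joined to C1 by a ring carbon. The first is a ring of three carbons. The second is a ring of five atoms holding a nitrogen and an oxygen, joined through the carbon that lies between those two atoms. Ethyl and methoxymethyl are open chains, each joined to C1 through a methylene carbon. The methoxymethyl chain has an oxygen on that carbon, where ethyl has a methyl end.

How high is the climb for each member, and do the pairs stay pairs? Which other quantity moves with the barrier: the length of a new bond, how far the bonds have come, or the energy of the whole step?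

One note on the numbers before they come: unless something else is named, an energy here is an electronic energy at ωB97M-V/def2-TZVP on geometries from B3LYP-D3(BJ)/def2-SVP in the gas phase, and a barrier is counted from the separated molecules. In the calculation the four line up, in rising order of the barrier in electronic energy above the separated molecules at ωB97M-V/def2-TZVP//B3LYP-D3(BJ)/def2-SVP in the gas phase: the ethyl member, 3.2 kcal/mol, and the methoxymethyl member, 3.3 kcal/mol, about the same; the cyclopropyl member, 4.6 kcal/mol, and the oxazol-2-yl member, 4.6 kcal/mol, about the same. Between them the calculation leaves a range of 1.4 kcal/mol between the lowest and the highest value of the barrier in electronic energy above the separated molecules at ωB97M-V/def2-TZVP//B3LYP-D3(BJ)/def2-SVP in the gas phase in the series.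

How long is C6-S9 at the transition state? In the optimised structures, in rising order of the length of C6-S9 at the transition state: the oxazol-2-yl member, 2.39 Å; the cyclopropyl member, 2.45 Å; the ethyl member, 2.49 Å, and the methoxymethyl member, 2.49 Å, about the same.

Does that distance go along with the barrier here?

Among the four members, in every pair that differs in both, the lower barrier in electronic energy above the separated molecules at ωB97M-V/def2-TZVP//B3LYP-D3(BJ)/def2-SVP in the gas phase goes with the longer C6-S9 distance at the transition state.

The other new bond is O4-C1. In rising order of the length of O4-C1 at the transition state: the methoxymethyl member, 2.31 Å, and the ethyl member, 2.32 Å, and the cyclopropyl member, 2.33 Å, about the same; the oxazol-2-yl member, 2.44 Å.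

Next come bond orders, and bond orders are Wiberg bond orders in the IAO basis, at B3LYP-D3(BJ)/def2-SVP. How far have the new bonds come at the transition state? The transition state is early in all four members. Among the ring groups, C6-S9 has covered 27% of the way to its product bond order at the transition state of the cyclopropyl member, and O4-C1 has covered 22% of the way to its product bond order. For the second ring, C6-S9 has covered 30% of the way to its product bond order at the transition state of the oxazol-2-yl member, and O4-C1 has covered 18% of the way to its product bond order. Among the open chains, C6-S9 has covered 25% of the way to its product bond order at the transition state of the ethyl member, and O4-C1 has covered 22% of the way to its product bond order. For the second chain, C6-S9 has covered 25% of the way to its product bond order at the transition state of the methoxymethyl member, and O4-C1 has covered 22% of the way to its product bond order. C6-S9 and O4-C1 are about equally far along at the transition state of the methoxymethyl member.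

Now the energy of the whole step, from the separate reactants to the finished ring. In the calculation, in rising order of the reaction energy in electronic energy between the separate, relaxed molecules of the two sides at ωB97M-V/def2-TZVP//B3LYP-D3(BJ)/def2-SVP in the gas phase: the ethyl member, -49.6 kcal/mol, and the methoxymethyl member, -49.6 kcal/mol, about the same; the cyclopropyl member, -45.6 kcal/mol, and the oxazol-2-yl member, -44.9 kcal/mol, about the same.

Does the reaction energy go along with the barrier here?

Among the four members, in every pair that differs in both, the lower barrier in electronic energy above the separated molecules at ωB97M-V/def2-TZVP//B3LYP-D3(BJ)/def2-SVP in the gas phase goes with the lower reaction energy between the separate, relaxed molecules of the two sides.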